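I start with the drawing: `C[C@@H:9](c1ccoc1)[OH:6].C1CC[C:7](=[O:8])C1>>C[C:9](c1ccoc1)=[O:6].C1CC[CH:7]([OH:8])C1`. C9 carries a methyl group, a furan ring, the hydroxyl O6-H6 and H9. C7 is the carbonyl carbon of a five-membered ring, and O8 is its oxygen.

As drawn, from left to right, this step is an uncatalysed transfer of two hydrogens from an alcohol to a carbonyl group.

I commit to the bookkeeping. H9-C9 breaks and H9-C7 forms. O6-H6 breaks and H6-O8 forms. C9-O6 rises to a double bond. C7-O8 drops to a single bond. So the alcohol becomes a ketone bearing the furan ring, and the ring ketone becomes a ring alcohol.

What height should I look for? The forecaster reasoned that no metal or acid would polarize the carbonyl. The forecaster concluded that both hydrogens would have to move in one concerted event. It reasoned, mistakenly, that H9 would leave a carbon-hydrogen bond that was not especially weakened, when in fact the hydroxyl group and the furan ring on C9 both weaken that bond. It thought the ketone would accept H9 reluctantly. It expected conjugation from the furan ring to lower the barrier somewhat. The forecaster expected the exchange to run downhill. It reasoned that the products would hold a conjugated ketone in place of an unconjugated one. It expected the change at the five-membered ring to eat into that gain.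

Now I want a number, and I fix its terms. What follows is electronic energy at ωB97M-V/def2-TZVP on geometries from B3LYP-D3(BJ)/def2-SVP in the gas phase wherever nothing else is named, with each barrier counted from the separated molecules. The calculation gives a barrier in electronic energy above the separated molecules at ωB97M-V/def2-TZVP//B3LYP-D3(BJ)/def2-SVP in the gas phase that comes to 27.8 kcal/mol. The blind forecast of 38.0 kcal/mol for the barrier in electronic energy above the separated molecules at ωB97M-V/def2-TZVP//B3LYP-D3(BJ)/def2-SVP in the gas phase was 10.2 kcal/mol too high.

But from where do I count? The path also shows a barrier in electronic energy above the complex of the two partners at ωB97M-V/def2-TZVP//B3LYP-D3(BJ)/def2-SVP in the gas phase that comes to 37.8 kcal/mol. Now the gap between the two zeros. Counted from the complex of the two partners the barrier in electronic energy at B3LYP-D3(BJ)/def2-SVP in the gas phase is 13.8 kcal/mol higher than counted from the separated molecules. Keep basis-set superposition in mind: with a double-zeta basis, partners that sit close use each other's basis functions, so the complex and the saddle point both come out a few kcal/mol too low relative to the separated molecules.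

Next I keep the structures and change the method. Keeping the structures of the saddle point and of the minima on both sides as B3LYP-D3(BJ)/def2-SVP gave them, the barrier in electronic energy above the separated molecules in the gas phase is 18.5 kcal/mol at B3LYP-D3(BJ)/def2-SVP, 29.1 kcal/mol at B3LYP/6-31G(d), 16.4 kcal/mol at PBE0-D3(BJ)/def2-SVP, 21.9 kcal/mol at ωB97X-D/def2-SVP and 27.8 kcal/mol at ωB97M-V/def2-TZVP. I take the shifts one at a time. Going from B3LYP-D3(BJ)/def2-SVP to B3LYP/6-31G(d)//B3LYP-D3(BJ)/def2-SVP, in electronic energy in the gas phase, raises the barrier, counted from the separated molecules, by 10.6 kcal/mol. Going from B3LYP-D3(BJ)/def2-SVP to PBE0-D3(BJ)/def2-SVP//B3LYP-D3(BJ)/def2-SVP, in electronic energy in the gas phase, lowers the barrier, counted from the separated molecules, by 2.1 kcal/mol. Going from B3LYP-D3(BJ)/def2-SVP to ωB97X-D/def2-SVP//B3LYP-D3(BJ)/def2-SVP, in electronic energy in the gas phase, raises the barrier, counted from the separated molecules, by 3.4 kcal/mol.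

Last, the continuum media. Going from the gas phase to a conductor-like polarizable continuum model of toluene at B3LYP-D3(BJ)/def2-SVP, in electronic energy, raises the barrier, counted from the separated molecules, by 1.4 kcal/mol, and going from the gas phase to the SMD (solvation model based on density) continuum model of toluene at B3LYP-D3(BJ)/def2-SVP, in electronic energy, raises the barrier, counted from the separated molecules, by 2.0 kcal/mol. I turn to the second medium. Going from the gas phase to a conductor-like polarizable continuum model of acetonitrile at B3LYP-D3(BJ)/def2-SVP, in electronic energy, raises the barrier, counted from the separated molecules, by 2.3 kcal/mol, and going from the gas phase to the SMD (solvation model based on density) continuum model of acetonitrile at B3LYP-D3(BJ)/def2-SVP, in electronic energy, raises the barrier, counted from the separated molecules, by 2.4 kcal/mol.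

Where does the step lead? The path ends with a reaction energy in electronic energy between the minima at the two ends of the path at B3LYP-D3(BJ)/def2-SVP in the gas phase that comes to 1.5 kcal/mol. Its two ends also give a reaction energy in electronic energy between the minima at the two ends of the path at ωB97M-V/def2-TZVP//B3LYP-D3(BJ)/def2-SVP in the gas phase that comes to 3.1 kcal/mol. The separated molecules give a reaction energy in electronic energy between the separate, relaxed molecules of the two sides at ωB97M-V/def2-TZVP//B3LYP-D3(BJ)/def2-SVP in the gas phase that comes to 0.6 kcal/mol. As for the whole exchange, the blind forecast of -3.0 kcal/mol for the reaction energy in electronic energy between the separate, relaxed molecules of the two sides at ωB97M-V/def2-TZVP//B3LYP-D3(BJ)/def2-SVP in the gas phase was 3.6 kcal/mol too low.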